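On the left of `c1(/C=N/c2ccc(C)[c:7]c2OC[CH:5]=[CH2:8])coc2ccccc2c1=O>>c1(ccc(C)[c:7]2[CH2:8][CH:5]COc21)/N=C/c1coc2c(c1=O)cccc2`, C7 is an arene carbon that bears the radical. Its two ring neighbours carry the methyl group and the allyloxy oxygen. The allyl group ends in the alkene carbons C5 and C8, with C8 as the terminal methylene. The imine side chain stands on the ring carbon next to the oxygen-bearing one. C8-C7 forms, and C8-C5 drops to a single bond, which leaves the radical on C5 in the product. In kind, the step is an attack of an aryl radical on an allyl group that makes a six-membered ring.

The forecaster reasoned that the aryl radical would be very reactive. It expected the new bond, gained at the expense of a pi bond, to release much energy. The transition state should therefore be early. The forecaster argued that the short tether would make it hard for the radical orbital to reach the far alkene carbon. Twisting the allyl group over the ring edge should add to the barrier, and the methyl group next to C7 should add a slight hindrance. The forecaster judged that the distant imine portion would have almost no influence. With an early transition state, the forming bond should be long, perhaps slightly compressed by the ring constraint.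

The reactant has C8-C5 measuring 1.32 Å at the reactant end. The optimised transition state has C8-C7 at 2.32 Å at the saddle, beside C8-C5 of length 1.35 Å in the transition state. The guess of 2.30 Å for C8-C7 is 0.02 Å shorter than the calculated value. The product has C8-C7 measuring 1.51 Å at the path's product end, beside C8-C5 measuring 1.48 Å in the path's last minimum.

How large is the barrier? The scale is gas-phase electronic energy, from the starting minimum. Both geometries and energies were produced by a neural network potential, OrbMol v2. For the climb to the transition state, the calculation gives a barrier of 8.0 kcal/mol. The blind guess of 7.5 kcal/mol for the barrier lies 0.5 kcal/mol under the calculated value. The energy balance of the step is a reaction energy that comes to -37.9 kcal/mol from start to end of the path. The path was traced from a single starting conformer. The potential was built to copy ωB97M-V/def2-TZVPD.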